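Bonds in play in `CC[O:8][C:3]1(CC2CC2)[N:4]=[N:9]1>>CC[O:8][C:3]CC1CC1.[N:4]#[N:9]`: C3-N4 and C3-N9 break, and the drawing has no bond forming. As drawn, from left to right, this step is a loss of dinitrogen from a diazirine to a carbene. The reactant, `CC[O:8][C:3]1(CC2CC2)[N:4]=[N:9]1`, is a three-membered ring of C3, N4 and N9, with N4-N9 drawn as a double bond. C3 is the one carbon of that ring, and it carries two groups outside it. One is an ethoxy group, attached through O8. The other is a cyclopropylmethyl group, whose methylene carbon is bonded to C3 and to the cyclopropane ring. N4 and N9 carry no substituent: each is bonded to C3 and to the other nitrogen and to nothing else. Breaking both C3 bonds to nitrogen opens the diazirine ring and frees the two nitrogens as one molecule. New on the right are `[N:4]#[N:9]`, with N4-N9 as a triple bond, and `CC[O:8][C:3]CC1CC1`, where C3 bears two neighbours, O8 and the methylene carbon, and no hydrogen. No atom on either side is drawn with a formal charge. Counted from the reactant at its lowest located minimum: electronic energies, gas phase, geometries from B3LYP-D3(BJ)/def2-SVP throughout. -0.1 kcal/mol: by so much this step's barrier moves from B3LYP/def2-SVP, 28.2 kcal/mol, to B3LYP-D3(BJ)/def2-SVP, 28.1 kcal/mol. Its class, 106 steps computed alike, has a median of -0.3 kcal/mol for that change, with eight of ten from -0.8 kcal/mol to +0.6 kcal/mol: this step lies inside that span. The class's median move is small, -0.3 kcal/mol, so it is the allowance that counts; for a next step computed alike, put the B3LYP-D3(BJ)/def2-SVP barrier at the B3LYP/def2-SVP barrier plus the class's median, allowance 0.9 kcal/mol: in the class itself that held for eight of ten or more of the steps. If nothing is added, this step's barrier at B3LYP/def2-SVP is 0.1 kcal/mol off the one at B3LYP-D3(BJ)/def2-SVP; adding the median gives 27.9 kcal/mol and leaves 0.2 kcal/mol: within the allowance; for this one step adding the median widens the miss. This step is itself among the 106 steps counted.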